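Which bonds change in this step, `[c:7]1([cH:8]c(O[C@@H]2O[C@@H]([C@@H](O)[C@H](O)[C@H]2O)CO)c(C(CCc2ccc3c(OCCO3)c2)=O)[c:5]([cH:10]1)[O:1][C:9]([CH:4]=[CH2:2])(C)C)C(C)C>>O1c2ccc(cc2OCC1)CCC(=O)C1=C(O[C@H]2[C@@H]([C@@H](O)[C@H](O)[C@@H](CO)O2)O)[CH:8]=[C:7]([C@@H:10]([C:5]1=[O:1])[CH2:2][CH:4]=[C:9](C)C)C(C)C`, and how high is its barrier?

Let us begin with the neighbours of the reacting atoms, reading only the drawing. O1 sits on the ring carbon C5 and joins it to C9. C9 carries two methyl groups and C4, and C4 is doubly bonded to C2, a terminal methylene carbon. C10 is a ring carbon with one hydrogen, between C5 and C7. C7 carries an isopropyl group and has C8 as its other ring neighbour. The other ring neighbour of C5 bears a ketone side chain, and the carbon beyond it bears a sugar linked through oxygen, with C8 next.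

Now compare the two sides. In the product C2 is bonded to C10 and C9 has parted from O1, so C2-C10 forms and C9-O1 breaks. O1-C5, C4-C9 and C7-C8 each rise to a double bond. C2-C4, C5-C10 and C10-C7 each drop to a single bond. C10 keeps its hydrogen, and the chain on it runs through C2 and C4 to C9, with the two methyl groups on C9.

This is the Claisen rearrangement of an allyl aryl ether.

So what is open? How long are C2-C10 and C9-O1 in the transition state? The computation shows a C9-O1 separation of 1.46 Å at the start of the path. The saddle point shows 2.20 Å for C2-C10 and 2.15 Å for C9-O1 at the transition state. The other side of the step has a C2-C10 length of 1.57 Å in the path's last minimum.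

What about the remaining bonds? Here Wiberg bond orders were computed with GFN2-xTB. How far has each bond changed at the transition state? The two bonds that form and break carry a bond order of 0.32 for C2-C10 at the saddle point and a bond order of 0.25 for C9-O1. The ring bonds carry a bond order of 1.19 for C5-C10, a bond order of 1.27 for C10-C7 and a bond order of 1.51 for C7-C8. The oxygen and the chain carry a bond order of 1.45 for O1-C5, a bond order of 1.40 for C4-C9 and a bond order of 1.50 for C2-C4.

Now your second question, how high the barrier is. For the energies, the scale is gas-phase electronic energy, from the starting minimum, where nothing else is named. The neural network potential OrbMol v2 gave energies and structures. The step has a barrier of 31.4 kcal/mol. And where does the step end? The computation shows a reaction energy of 6.7 kcal/mol, from start to end of the path. One initial conformer underlies the barrier. The potential was fitted to ωB97M-V/def2-TZVPD. To agree with DFT on like steps, the energy of the saddle point was lowered by three tenths of a kcal/mol.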